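The reactant is an open chain: a carbon with two methyl groups and an amino group, joined to a carbon that bears a second amino group, a hydrogen and a cyano group.

`C[C:6](C)([NH2:3])[C@H:2](N)[C:9]#N>>C[C:6](C)=[CH:2]N.N#[C:9][NH2:3]`

On the product side stand an enamine and cyanamide. N3-C9 forms, while C2-C9 breaks and C6-N3 breaks; the reacting atoms form a ring of four atoms at the transition state.

For the enamine and cyanamide, the product end of the path is one complex in which the product molecules lie side by side.

Bond by bond, the Wiberg order (IAO basis, at B3LYP-D3(BJ)/def2-SVP) at the reactant end of the path, then at the transition state, then at the product end: N3-C9 0.00, 0.86, 1.23; C2-C9 1.01, 0.76, 0.00; C6-N3 1.01, 0.43, 0.01; C6-C2 0.93, 1.07, 1.71.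

N3-C9 joins the amino nitrogen to the carbon of the cyano group, and C2-C9 is the bond that holds this cyano group on the chain. In the calculation, at the transition state N3-C9, which forms, has gone through 70% of its change in bond order, the most among the bonds that form or break, and C2-C9, which breaks, through 25%, the least.

The synchronicity at the transition state is 0.75: it is counted only over the bonds that form or break (N3-C9, C2-C9 and C6-N3), not over those that only change their order, and 1 would mean that all of them have gone through the same share of their change in bond order.

In e, and once more in the order reactant end of the path, transition state, product end, the labelled atoms bear these IAO charges, at B3LYP-D3(BJ)/def2-SVP: C9 0.10, 0.15, 0.21; C2 -0.03, -0.07, -0.05; C6 0.16, 0.19, -0.08; N3 -0.56, -0.45, -0.48.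

N3 is the nitrogen of the amino group that sits beside the two methyl groups in the reactant and on the cyano carbon in cyanamide. The computed charges show that among the labelled atoms N3 has become more positive by 0.11 e on the way to the transition state, more than any other.

Of the whole shift in charge on the labelled atoms the larger part lies after the transition state.

Reactant end of the path, transition state, product end: in that order, the sum of the Wiberg orders of the changing bonds that end at one atom: N3 (N3-C9 and C6-N3): 1.01, 1.29, 1.24, the transition state's neither the lowest nor the highest of the three by as much as 0.10.

For the passage of the amino group from C6 to the cyano carbon the calculation gives a barrier of 75.8 kcal/mol in electronic energy above the minimum at the reactant end of the path at ωB97M-V/def2-TZVP//B3LYP-D3(BJ)/def2-SVP in the gas phase.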